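`CCc1ccccc1-[c:9]1[n:6][n:7][n:8](C)[n:2]1`

What sits on the reacting atoms as drawn? C9 carries an aryl group, a benzene ring with an ethyl group on the ring carbon next to the one joined to C9. N8 carries a methyl group. N2, N6 and N7 carry no substituent at all.

What is the reaction that these atoms take part in? As drawn, it reads `CCc1ccccc1-[c:9]1[n:6][n:7][n:8](C)[n:2]1>>CCc1ccccc1[C:9]#[N+:2][N-:8]C.[N:6]#[N:7]`.

The step drawn here, read from left to right, is a loss of dinitrogen from a 2,5-disubstituted tetrazole to a nitrile imine.

How are the atoms of the tetrazole joined? The tetrazole is a five-membered ring of one carbon and four nitrogens. Going round it from the carbon, the atoms run C9, N6, N7, N8, N2 and back to C9. The carbon that bears the aryl group therefore lies between N6 and N2, and the nitrogen that bears the methyl group lies between N7 and N2.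

Which bonds break? Two bonds break, C9-N6 and N8-N7. Both are bonds of the ring, and they stand on either side of the pair N6 and N7. With both gone, that pair leaves as one unit, the dinitrogen molecule `N#N`, which holds those two atoms and nothing else. The ring opens, and no bond forms between atoms that were apart in the reactant.

What becomes of the atoms that stay joined? N7-N6 survives the step and is drawn as a triple bond in the dinitrogen. C9-N2 also survives and is drawn as a triple bond in the other product, `CCc1ccccc1[C:9]#[N+:2][N-:8]C`. That product is an open chain running from C9 through N2 to N8. As drawn, N2 bears a formal positive charge and N8 a formal negative charge.

And the two substituents? The aryl group stays on C9 and the methyl group stays on N8, and the bonds that hold them stand outside the list of bonds that change. The ethyl group stays on its benzene ring. The benzene ring is the only ring left in the organic product.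

Energies are electronic, at B3LYP-D3(BJ)/def2-SVP in the gas phase, counted from the minimum at the reactant end of the path; how far a bond has come means the share made of its change in Wiberg bond order between the path's two ends. 42.4 kcal/mol up to the saddle point, +22.4 kcal/mol from end to end of the path. The saddle point has C9-N6 at 1.82 Å (bond order 0.52) and N8-N7 at 2.12 Å (bond order 0.35).

At the saddle point the two breaking bonds have come 67% of their way on the mean; its class, 278 steps computed alike, has a median of 68%, with eight of ten from 67% to 71%: this step lies at the lower edge of that span, within a point of its end. Cut in two at their median reaction energy, +19.6 kcal/mol, these steps stand so: the less uphill half has its saddle points at a median of 68%, the other half at 68%: within a point of each other: in this class the two halves do not part; this step is of the more uphill half. Its class beside two others computed alike, in the order of their median reaction energies; each gives that median and the median of how far the bonds have come at the saddle points: a 1,3-dipolar cycloaddition of a nitrile ylide to an alkene, 168 steps: -61.8 kcal/mol, 23%; a 1,3-dipolar cycloaddition of a nitrone to a thiocarbonyl group, 32 steps: -15.2 kcal/mol, 34%; this step's class, 278 steps: +19.6 kcal/mol, 68%. Eight of ten or more of the steps of this step's class keep within 3 points of its median; allow for as much on a next step of the class. At the more reliable ωB97M-V/def2-TZVP the median reaction energy for the 1,3-dipolar cycloaddition of a nitrile ylide to an alkene would be about -70 kcal/mol in place of -61.8 kcal/mol.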